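The forecaster thought about one question on seeing the structures: how would these atoms reorganize? The step as drawn is `CC(C)O[C:2]([O:3][CH2:7][C:4]#[CH:6])=[CH2:1]>>CC(C)O[C:2](=[O:3])[CH2:1][CH:6]=[C:4]=[CH2:7]`.

What is bonded to what? On the left, C2 carries the isopropoxy group and O3, and it is doubly bonded to the methylene end C1. O3 leads on to the methylene carbon C7, and C7 holds the alkyne C4-C6, with C6 at its terminal end. On the right, C2 is the carbonyl carbon of an isopropyl ester, C1 joins C2 to C6, and C6, C4 and C7 make up the allene. C1-C6 forms and O3-C7 breaks. C2-O3 rises to a double bond and C1-C2 drops to a single bond. C4-C6 drops to a double bond and C7-C4 rises to a double bond. The chain from C1 over C2, O3, C7 and C4 to C6 counts six atoms. The step drawn here, read from left to right, is a propargyl Claisen-type [3,3]-sigmatropic rearrangement to an allene.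

What should decide the height of the barrier? The forecaster reasoned that the isopropoxy group would make C1 electron rich. It expected the same group to favour the carbonyl developing at C2-O3. The forecaster argued that the propargyl end would work the other way. It reasoned that C6 would have to bend toward C1 and that the emerging allene should give less stabilization than an ordinary alkene. The forecaster concluded that these two effects would roughly offset, and it settled on one figure for the barrier on that balance.

What should the two changing bonds look like? The forecaster reasoned that the alkoxy donor would keep the forming bond C1-C6 long. It expected the breaking bond O3-C7 to be stretched well beyond a normal single bond and still far from broken. The forecaster thought that the strong carbonyl would drive the step while allene formation would resist it. It concluded that both bonds should be about halfway along and that the transition state should sit in the middle of the path.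

How high is the barrier, then? The convention comes first: the level is ωB97M-V/def2-TZVP//B3LYP-D3(BJ)/def2-SVP in the gas phase and the energies are given in electronic energy, unless something else is named; a barrier is counted from the minimum at the reactant end of the path. With the saddle point and the minima on both sides kept as optimised at B3LYP-D3(BJ)/def2-SVP, the barrier in electronic energy above the minimum at the reactant end of the path in the gas phase comes to 18.6 kcal/mol at B3LYP-D3(BJ)/def2-SVP, 17.0 kcal/mol at B3LYP-D3(BJ)/6-31G(d), 23.6 kcal/mol at M06-2X/6-311+G(d,p), 22.9 kcal/mol at ωB97X-D/6-311+G(d,p) and 23.0 kcal/mol at ωB97M-V/def2-TZVP. The blind forecast of 27.0 kcal/mol for the barrier in electronic energy above the minimum at the reactant end of the path at ωB97M-V/def2-TZVP//B3LYP-D3(BJ)/def2-SVP in the gas phase was 4.0 kcal/mol too high.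

What of the energy of the whole step? The computed path carries a reaction energy in electronic energy between the minima at the two ends of the path at ωB97M-V/def2-TZVP//B3LYP-D3(BJ)/def2-SVP in the gas phase that comes to -42.4 kcal/mol.

How long is the forming bond on its way? The path ends with a C1-C6 distance of 1.52 Å at the product end of the path, and it passes through a C1-C6 distance of 2.24 Å at the transition state. The forecast of 2.30 Å for C1-C6 was 0.06 Å too long, which counts as a hit.

And the breaking bond? For this one the calculation has an O3-C7 distance of 1.43 Å at the reactant end of the path and an O3-C7 distance of 1.66 Å at the transition state. The forecast of 1.90 Å for O3-C7 was 0.24 Å too long.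

How does the electron distribution look at the saddle point? Bond orders are Wiberg bond orders in the IAO basis and charges are IAO charges, at B3LYP-D3(BJ)/def2-SVP. The two bonds drawn as changing show a C1-C6 bond order of 0.31 at the transition state and an O3-C7 bond order of 0.64. On the carbonyl side the structure has a C2-O3 bond order of 1.23 and a C1-C2 bond order of 1.48. On the alkyne side it has a C4-C6 bond order of 2.49 and a C7-C4 bond order of 1.26. Oxygen O3 carries a charge of -0.36 e on O3 at the reactant end of the path and a charge of -0.40 e on O3 at the transition state. The terminal carbon C6 carries a charge of -0.21 e on C6 at the reactant end of the path and a charge of -0.16 e on C6 at the transition state.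

Where on the path does the transition state stand? C1-C6 has covered 31% of the way to its product bond order, and O3-C7 has covered 31% of the way to its product bond order. C1-C6 and O3-C7 are about equally far along at the transition state, with a synchronicity of 0.99 at the transition state. Along the path the bonds change in one stage. On average the two forming and breaking bonds stand at 31% of their change in bond order at the transition state. The blind forecast that the transition state would be central does not hold: the transition state is early.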